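`COC(=O)[C:9]#[N+:5][N-:8]C.CCOC[C:7]#[CH:6]`

Two bonds have to be made, C9-C6 and N8-C7, and none has to break, in `COC(=O)[C:9]#[N+:5][N-:8]C.CCOC[C:7]#[CH:6]>>CCOC[c:7]1[n:8](C)[n:5][c:9](C(=O)OC)[cH:6]1`. C9 carries the ester group and is joined to N5, N5 is joined to N8, and N8 carries the methyl group. C6 is the terminal carbon of the alkyne, the one with a hydrogen, and C7 carries the ethoxymethyl chain. C9, N5 and N8 of one partner and C6 and C7 of the other end up in a ring of five atoms in the product.

As drawn, from left to right, this step is a 1,3-dipolar cycloaddition of a nitrile imine to an alkyne.

How high is the barrier of this step? Which kind of energy is being quoted, and from which zero is it counted? One and the same saddle point stands behind each answer. The setting, unless another is named: electronic energy, ωB97M-V/def2-TZVP//B3LYP-D3(BJ)/def2-SVP, the gas phase, with a barrier measured from the separated molecules. Counted this way, the step has a 6.9 kcal/mol barrier at ωB97M-V/def2-TZVP//B3LYP-D3(BJ)/def2-SVP in the gas phase, in electronic energy, above the separated molecules.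

Zero-point energy is the vibrational energy that every molecule keeps even in its lowest vibrational state. With that term in the count, the step shows a 7.9 kcal/mol barrier at ωB97M-V/def2-TZVP//B3LYP-D3(BJ)/def2-SVP in the gas phase, in electronic energy with zero-point energy, above the separated molecules. The next kind of energy gives a 7.4 kcal/mol barrier at ωB97M-V/def2-TZVP//B3LYP-D3(BJ)/def2-SVP in the gas phase, in enthalpy, above the separated molecules. Passing on to free energy, the calculation arrives at a 21.5 kcal/mol barrier at ωB97M-V/def2-TZVP//B3LYP-D3(BJ)/def2-SVP in the gas phase, in free energy (harmonic, 1 atm), above the separated molecules. What do the treatment of the low modes and the standard state do to that figure? A separate treatment of the low modes brings a 21.9 kcal/mol barrier at ωB97M-V/def2-TZVP//B3LYP-D3(BJ)/def2-SVP in the gas phase, in free energy (low modes after Grimme, 1 atm), above the separated molecules. The change of standard state appears in both treatments, as a 19.6 kcal/mol barrier at ωB97M-V/def2-TZVP//B3LYP-D3(BJ)/def2-SVP in the gas phase, in free energy (harmonic, 1 M), above the separated molecules and as a 20.0 kcal/mol barrier at ωB97M-V/def2-TZVP//B3LYP-D3(BJ)/def2-SVP in the gas phase, in free energy (low modes after Grimme, 1 M), above the separated molecules.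

All of these count from the two molecules apart. The partners also form a complex, the minimum at the reactant end of the path, and the count can start there. From that minimum, the step has a 10.0 kcal/mol barrier at ωB97M-V/def2-TZVP//B3LYP-D3(BJ)/def2-SVP in the gas phase, in electronic energy, above the complex of the two partners. The same starting point yields a 12.8 kcal/mol barrier at ωB97M-V/def2-TZVP//B3LYP-D3(BJ)/def2-SVP in the gas phase, in free energy (harmonic, 1 atm), above the complex of the two partners, and with the separate treatment of the low modes an 11.5 kcal/mol barrier at ωB97M-V/def2-TZVP//B3LYP-D3(BJ)/def2-SVP in the gas phase, in free energy (low modes after Grimme, 1 atm), above the complex of the two partners.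

How far apart do the two zeros lie? Counted from the complex of the two partners the barrier in electronic energy at B3LYP-D3(BJ)/def2-SVP in the gas phase is 5.9 kcal/mol higher than counted from the separated molecules. One caution: in a basis of this size each partner borrows the other's basis functions once the two are close, which lowers the complex and the transition state by a few kcal/mol against the separated molecules (basis-set superposition).

The path ends at the ring, where C9-C6 and N8-C7 are in place. The step has a reaction energy of -110.1 kcal/mol at B3LYP-D3(BJ)/def2-SVP in the gas phase, in electronic energy, between the minima at the two ends of the path. The step shows a reaction energy of -113.7 kcal/mol at ωB97M-V/def2-TZVP//B3LYP-D3(BJ)/def2-SVP in the gas phase, in electronic energy, between the minima at the two ends of the path.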